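The reactant side shows two molecules: `N[C:1](O)=[O:2]`, a carbamic acid whose carbonyl carbon carries an amino and a hydroxyl group, and `C=[C:7]=[C:4](C)C`, an allene with a methylene end and a dimethyl-substituted end. The product `C=[C:7]1[C:1](N)(O)[O:2][C:4]1(C)C` is an oxetane, a ring of four atoms bearing an exocyclic methylene group. Two bonds form, C7-C1 and C4-O2. For the starting point of the computed step, the reactant end of the path is one complex in which the two partners lie side by side.

Reactant end of the path, transition state, product end: in that order, the labelled atoms' IAO charges, at B3LYP-D3(BJ)/def2-SVP, in e: C7 0.00, -0.06, -0.02; C4 -0.01, 0.29, 0.24; O2 -0.53, -0.69, -0.45; C1 0.59, 0.53, 0.49.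

O2 is the carbonyl oxygen of the carbamic acid and becomes the ring oxygen of the oxetane; at the transition state O2 is more negative than at the reactant end of the path, by 0.16 e, and than at the product end, by 0.24 e. C4 is the allene carbon that bears the two methyl groups and is joined to the central carbon C7; among the labelled atoms C4 has become more positive by 0.30 e on the way to the transition state, more than any other.

Once more in the order reactant end of the path, transition state, product end, the bonds that change have these Wiberg orders (IAO basis, at B3LYP-D3(BJ)/def2-SVP): C7-C1 0.00, 0.72, 0.94; C4-O2 0.00, 0.18, 0.89; C4-C7 1.87, 1.14, 0.97; C1-O2 1.67, 1.24, 0.91.

C7-C1 joins the central allene carbon to the carbonyl carbon, and C4-O2 joins the dimethyl-substituted carbon to the carbonyl oxygen; of the bonds that form or break, C7-C1, which forms, has come furthest at the transition state, 76% of its change in bond order, and C4-O2, which forms, least, 20%. The synchronicity at the transition state is 0.42: it is counted only over the bonds that form or break (C7-C1 and C4-O2), not over those that only change their order, and 1 would mean that all of them have gone through the same share of their change in bond order.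

The Wiberg orders of an atom's own changing bonds, summed at the reactant end of the path, then at the transition state, then at the product end: O2 (C4-O2 and C1-O2): 1.67, 1.42, 1.80, with its lowest value at the transition state; C4 (C4-O2 and C4-C7): 1.87, 1.32, 1.86, with its lowest value at the transition state. Of every 100 labelled atoms, in the steps computed for this set as this one was, that have two or more changing bonds and are more negative at the transition state than at either end of the path, the sum of these bonds' orders is lowest at the transition state, by 0.10 or more against both ends, in 95, neither lowest nor highest by that much in 5, and highest in 0; O2 is one of the 95 with the lowest sum at the transition state.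

For this closure of the oxetane ring through a transition state in which the reacting atoms form a ring of four atoms, the calculation gives a 57.1 kcal/mol barrier in electronic energy above the separated molecules at ωB97M-V/def2-TZVP//B3LYP-D3(BJ)/def2-SVP in the gas phase.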